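On seeing `[H]/N=[CH:9]\[NH:1]C/[CH:5]=[N:3]/[H]` beside `[H]/N=[CH:9]\[NH:3][C@H:5]1C[NH:1]1`, the forecaster pictured a group moving from one nitrogen to another while a small ring closes. The forecaster reasoned that N1 would swing onto the imine carbon C5. It reasoned that N3 would then add to C9, and that the old link between N1 and C9 would be released in the same motion.

What do the drawn structures themselves demand? N1-C5 forms and closes a three-membered ring with the methylene carbon. C9-N3 forms as well. N1-C9 breaks. The imine bond C5-N3 drops to a single bond. The reacting atoms N1, C9, N3 and C5 form a ring of four atoms at the transition state.

How costly would this be? The forecaster argued that N1 would give up its conjugation with the neighbouring double bond at C9. It thought that making the small ring would add to the cost, and that bringing N3 onto C9 while N1 leaves would be geometrically awkward. The forecaster assumed that no substituent would offer strong stabilisation. A high price for the step was therefore expected.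

Where on the path would the saddle point lie? The forecaster judged that the product should lie well above the reactant, so the transition state should look like the product. The new bond from N1 to C5 was expected to be fairly well developed there, and the bond from N1 to C9 was expected to be already stretched.

Now to the optimised saddle point, beginning with the ring-closing bond. The calculation finds N1-C5 at 1.64 Å at the transition state, on the way to N1-C5 at 1.45 Å at the product end of the path. The blind forecast of 1.85 Å for N1-C5 at the transition state was 0.21 Å too long.

The next question is the bond that is given up. It starts as N1-C9 at 1.38 Å at the reactant end of the path, and the saddle point has N1-C9 at 1.70 Å at the transition state. On this distance, the forecast of 1.95 Å for N1-C9 was 0.25 Å too long.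

The third bond of the set is the one that attaches the migrating carbon to its new nitrogen. In the optimised structure, C9-N3 at the transition state, 1.83 Å, is longer than N1-C9, 1.70 Å. The vibration along which the structure passes over the saddle has a single imaginary frequency of 702i cm-1, and within it N1-C5 makes up 35% of the stretching of the three forming and breaking bonds in the imaginary mode.

How far has each bond come? A convention is needed for that: bond orders are Wiberg bond orders in the IAO basis and charges are IAO charges, at B3LYP-D3(BJ)/def2-SVP. By this count, N1-C5 has covered 67% of the way to its product bond order at the transition state, while C9-N3 has covered 47% of the way to its product bond order. For the breaking bond, N1-C9 has covered 46% of the way to its product bond order. The imine bond appears as C5-N3 with a bond order of 1.25. As an overall figure, the three forming and breaking bonds have made 53% of their change in bond order on average. Regarding the place of the saddle point on the path, the blind forecast that the transition state would be late does not hold: the saddle point is central.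

What about the course of the path as a whole? Followed from end to end, the path runs in one stage, and along the path C9-N3 and N1-C9 change together. The same analysis assigns a synchronicity of 0.87 at the transition state.

The energies remain. Their convention comes in one sentence: what follows is electronic energy at M06-2X/def2-TZVP on geometries from B3LYP-D3(BJ)/def2-SVP in the gas phase wherever nothing else is named, with each barrier counted from the minimum at the reactant end of the path. Between the two ends the computation yields a reaction energy in electronic energy between the minima at the two ends of the path at M06-2X/def2-TZVP//B3LYP-D3(BJ)/def2-SVP in the gas phase that comes to 11.5 kcal/mol.

How high is the climb to the four-atom ring? The saddle point stands for a 75.5 kcal/mol barrier in electronic energy above the minimum at the reactant end of the path at M06-2X/def2-TZVP//B3LYP-D3(BJ)/def2-SVP in the gas phase. Set against that, the blind forecast of 42.0 kcal/mol for the barrier in electronic energy above the minimum at the reactant end of the path at M06-2X/def2-TZVP//B3LYP-D3(BJ)/def2-SVP in the gas phase was 33.5 kcal/mol too low.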